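How high is the barrier of the step `c1(O)c([C@H](c2ccc(cc2)Cl)[N:8](CCC[CH2:5][Br:3])C2CCCCC2)c2ccccc2cc1>>Oc1c([C@@H]([N+:8]2(C3CCCCC3)[CH2:5]CCC2)c2ccc(Cl)cc2)c2c(cc1)cccc2.[Br-:3]`, and how long are N8-C5 and C5-Br3 at its transition state?

The forecaster pictured the neutral amine nitrogen N8 attacking C5 from the back and expelling bromide. The forecaster reasoned that a neutral molecule would become a separated cation and anion in the gas phase. It argued that this charge separation should be costly, with nothing there to stabilise the ions. The transition state should then be late and strongly polar, with the carbon-bromine bond stretched and the new bond to nitrogen advanced. A five-membered closure should help through its ring size, and bromide should help as a good leaving group. The forecaster judged that forming a quaternary centre would be costly at a nitrogen bearing a cyclohexyl group and a diaryl benzylic carbon. It assumed that the alkyl substituents would offer some help with the positive charge. The forecaster assumed that the phenol hydroxyl group would make a weak contact with the nitrogen lone pair in the reactant, and it reasoned that turning that lone pair toward C5 would lose this help. It thought that the hydroxyl group could give the departing bromide little direct help. The forecaster concluded that this balance would fix the barrier, and it inferred both lengths at the saddle point from the late character.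

The change drawn is a ring closure in which an amine displaces bromide from its own chain. The reactant `c1cc([C@H]([N:8](C2CCCCC2)CCC[CH2:5][Br:3])c2c3c(ccc2O)cccc3)ccc1Cl` carries a bromobutyl chain on its tertiary amine nitrogen. The product `C1CCC(CC1)[N+:8]1([CH2:5]CCC1)[C@@H](c1ccc(Cl)cc1)c1c(O)ccc2ccccc12` has a five-membered ammonium ring with a formal positive charge, and `[Br-:3]` is the bromide ion. N8-C5 forms and C5-Br3 breaks.

Behind both geometries and energies stands OrbMol v2, which is a neural network potential. Barriers start from the starting minimum, as gas-phase electronic energy.

This step has a barrier of 28.6 kcal/mol. The blind forecast of 27.0 kcal/mol for the barrier turned out 1.6 kcal/mol too low. Next comes a reaction energy of 9.1 kcal/mol between the path's two minima, where the products remain together as an ion pair. One starting conformer underlies the barrier.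

Now the two changing bonds. GFN2-xTB yielded the Wiberg bond orders. The saddle point shows N8-C5 with a bond order of 0.39 in the transition state and C5-Br3 with a bond order of 0.49.

For the breaking bond, the reactant has C5-Br3 at 1.95 Å at the start of the path. The optimised saddle point shows a C5-Br3 separation of 2.57 Å in the transition state. The forecast of 2.55 Å for C5-Br3 proved 0.02 Å too short.

For the new bond, the product has N8-C5 at 1.53 Å at the path's product end. The computed saddle point shows N8-C5 measuring 1.98 Å in the transition state. The forecast of 2.03 Å for N8-C5 ended up 0.05 Å too long. The potential imitates ωB97M-V with def2-TZVPD. The uphill reaction energy belongs to the gas phase. A polar solvent stabilises the ammonium and bromide ions, and there such a ring closure runs downhill.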